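Notes to self: read the groups at the reacting atoms straight off the drawing, `C/[N:5]=[CH:6]/[CH:8]=[CH:9]\[O:3][C:7](=O)C1CCCC1>>C[N:5](/[CH:6]=[CH:8]\[CH:9]=[O:3])[C:7](=O)C1CCCC1`.

As drawn, from left to right, this step is a 1,5-shift of an acyl group from oxygen to nitrogen.

The reactant is an imine and an enol ester in one molecule. N5 carries a methyl group and a double bond to C6. C7 is a carbonyl carbon with a cyclopentyl ring on it, and its single bond runs to O3. The ring has five carbons, one of them bonded to C7. O3 sits on C9, and C9, C8 and C6 each carry one hydrogen. Between N5 and O3 runs the chain C6, C8, C9, drawn with C6-C8 single and C8-C9 double.

The product is an amide at N5, whose three partners are the methyl group, C6 and C7. At the other end of the chain, C9 is an aldehyde carbon.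

N5-C7 forms and O3-C7 breaks: C7 passes from O3 to N5. Along the chain, N5-C6 drops to a single bond, C6-C8 rises to a double bond, C8-C9 drops to a single bond, and C9-O3 rises to a double bond.

The structures are the gas-phase ones throughout, and a solvent model is laid on them in single-point calculations; the zero of every barrier is the reactant at its lowest located minimum; one level serves throughout, B3LYP-D3(BJ)/def2-SVP, and the energies are electronic.

From the gas phase to a conductor-like polarizable continuum model of acetonitrile this step's barrier goes from 11.8 kcal/mol to 9.7 kcal/mol; that makes a shift of -2.1 kcal/mol.

With 155 steps of this class counted, the shifts centre on a median of -1.8 kcal/mol, with eight of ten inside -2.9 kcal/mol to -0.5 kcal/mol; this step belongs to those counted and lies within that span.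

With a further step of the class in view, the barrier in the gas phase less 1.8 kcal/mol serves as the estimate of the one in the conductor-like model of acetonitrile, the margin being 1.3 kcal/mol (so far does the span reach from its median); that margin is on the change of medium alone; the margin of this class is larger than half of its median shift (1.3 kcal/mol against 1.8 kcal/mol): in eight of ten counted steps the barrier shifts the same way, by -2.9 kcal/mol at one end and -0.5 kcal/mol at the other.

This step's barrier by the rule is 11.8 kcal/mol less 1.8 kcal/mol, which is 10.0 kcal/mol; the barrier computed in the conductor-like model of acetonitrile is 9.7 kcal/mol; the gap, 0.3 kcal/mol, lies inside the margin; without the 1.8 kcal/mol of the rule the gap is 2.1 kcal/mol.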